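What actually happens, bond by bond, when these two molecules join in `[CH:2]#[N+:4][NH-:3].C[C:8](Oc1ccccc1)=[CH2:5]>>C[C@:8]1(Oc2ccccc2)[NH:3][N:4]=[CH:2][CH2:5]1`?

Let us begin with the bonds that have to be made and broken. Two bonds form: C2-C5 and N3-C8. Nothing on the drawing breaks outright, but C5-C8 drops to a single bond and C2-N4 drops to a double bond.

Now read the two molecules atom by atom. In `[CH:2]#[N+:4][NH-:3]` the chain runs C2, N4, N3. C2 carries one hydrogen and is joined to N4 by a triple bond. N4 bears the formal positive charge, and N3 carries one hydrogen and the formal negative charge. The two ends of this chain are therefore C2 and N3, and these are the atoms that take up the new bonds.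

In `C[C:8](Oc1ccccc1)=[CH2:5]` the double bond joins C5, a methylene end, to C8, which carries a methyl group and an oxygen leading to a phenyl ring. Those two substituents stay on C8 throughout, and the phenyl ring keeps its six atoms.

Now link the ends. C2 bonds to C5 and N3 bonds to C8, so a ring of five atoms closes, made of C2, C5, C8, N3 and N4. In the drawn ring, N3 keeps its hydrogen, C5 is a methylene group between C2 and C8, and C8 is a stereocentre. The formal charges are gone from the drawing of `C[C@@]1(Oc2ccccc2)CC=NN1`.

The step drawn here, read from left to right, is a 1,3-dipolar cycloaddition of a nitrile imine to an alkene.

What the drawing leaves open is place and timing, so we follow the path from the reactant end towards the product end. Here the level is B3LYP-D3(BJ)/def2-SVP in the gas phase, energies are told in electronic energy and a barrier is measured from the complex of the two partners, save where something else is named. By bond order is meant the Wiberg bond order in the IAO basis.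

Where does the transition state lie? The transition state comes at 20% of the stretch of the path in which the bonds change. Look there at the atom pairs of C2-C5 and N3-C8. Once 20% of the stretch of the path in which the bonds change lies behind, the electronic energy at B3LYP-D3(BJ)/def2-SVP in the gas phase has come to 12.3 kcal/mol above the complex of the two partners; C2-C5 measures 2.17 Å (bond order 0.31), N3-C8 measures 2.77 Å (0.12).

How high is that climb? The calculation gives a barrier of 12.3 kcal/mol in electronic energy above the complex of the two partners at B3LYP-D3(BJ)/def2-SVP in the gas phase, and right beside it stands a barrier of 14.8 kcal/mol in electronic energy above the complex of the two partners at ωB97M-V/def2-TZVP//B3LYP-D3(BJ)/def2-SVP in the gas phase.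

How far have the bond changes come at the transition state? Judged by how far the bond changes have come at the transition state, 21% on average (under 40% early, over 60% late), the transition state is early; the per cent of the stretch says where it lies on the way, which is another measure.

Do C2-C5 and N3-C8 change together or one after the other? Along the path N3-C8 lags behind C2-C5. C2-C5 reaches half of its change at 30% of the stretch of the path in which the bonds change, and N3-C8 reaches half of its change at 63% of that stretch. Along the path the bonds change in one stage.

Turn now to C2-C5 and N3-C8 once more, at the close of that stretch. Once 100% of the stretch of the path in which the bonds change lies behind, the electronic energy at B3LYP-D3(BJ)/def2-SVP in the gas phase has come to 45.7 kcal/mol below the complex of the two partners; C2-C5 measures 1.51 Å (bond order 1.01), N3-C8 measures 1.63 Å (0.88). The point at 100% of that stretch is not the path's end: its energy stands 10.1 kcal/mol above the minimum at the product end of the path. The step has a -55.8 kcal/mol reaction energy in electronic energy between the minima at the two ends of the path at B3LYP-D3(BJ)/def2-SVP in the gas phase.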